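Notes to self on a forecast-versus-calculation check. What the forecaster could see: the two drawn reactants, the drawn product, the list of bonds that change, and the level and medium asked for. What it could not see: any calculated number, neither an energy nor a length.

The structures come before anything else. The reaction is `[CH2:8]=[CH:7][CH:6]=[CH2:9].O=C/[CH:1]=[CH:2]/c1ccco1>>O=C[C@H:1]1[CH2:8][CH:7]=[CH:6][CH2:9][C@@H:2]1c1ccco1`, and partner A is `[CH2:8]=[CH:7][CH:6]=[CH2:9]`, which bears C6, C7, C8 and C9, and partner B is `O=C/[CH:1]=[CH:2]/c1ccco1`, which bears C1 and C2. Reading the drawing: C8-C1 forms and C9-C2 forms, and that closes a six-membered carbon ring in the product. C7-C6 rises to a double bond. C8-C7 drops to a single bond, C6-C9 drops to a single bond, and C1-C2 drops to a single bond. C1 carries the aldehyde group and C2 carries the furyl ring. Partner A has no substituents, and its two ends look alike as drawn.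

Now the forecast, in brief. The forecaster reasoned that any unevenness between the two new bonds should come from partner B alone, since the other molecule is symmetric. It thought that the aldehyde group pulls electron density away from C1, mistaking that carbon for the electrophilic end, which in this enal is the β carbon C2, and it expected the bond to C1 to be the tighter of the two at the saddle point. The forecaster argued that C9-C2 should stay more stretched, partly from a supposed electronic mismatch at C2, which rests on that same mistaken premise, and partly from the size of the furyl ring there. On the energy, the forecaster judged that an aldehyde on the alkene would give a moderate climb, and that the furyl group would blunt that help somewhat. The forecaster also expected a transition state close to the reactants, since it thought that the product would lie well below them and that the new bonds would still be stretched.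

On to the calculation, geometry to begin with. The saddle point has the reacting atoms in a ring of six, endo, with partner A s-cis, and the path runs in one stage. Its optimised structure carries a single imaginary frequency of 461i cm-1. For the bond next to the aldehyde carbon, the saddle point shows C8-C1 at 2.29 Å at the transition state; the forecast of 2.15 Å for C8-C1 was 0.14 Å too short, which counts as a hit. The bond at the furyl-bearing carbon comes out as C9-C2 at 2.17 Å. The forecast of 2.38 Å for C9-C2 was 0.21 Å too long. The guess that C8-C1 would be the tighter of the two bonds did not hold. For reference, the product end has C8-C1 at 1.55 Å at the product end of the path and C9-C2 at 1.55 Å.

Then the energy, and a convention is needed before any value: barriers are counted from the separated molecules; unless something else is named they are given in electronic energy, in the gas phase, at ωB97M-V/def2-TZVP//B3LYP-D3(BJ)/def2-SVP. How much the functional matters is worth writing down: the barrier in electronic energy above the separated molecules in the gas phase, always with the saddle point and the minima on both sides as optimised at B3LYP-D3(BJ)/def2-SVP, comes to 13.1 kcal/mol at B3LYP-D3(BJ)/def2-SVP, 24.2 kcal/mol at B3LYP/6-31G(d), 14.0 kcal/mol at M06-2X/6-31G(d), 10.9 kcal/mol at PBE0-D3(BJ)/def2-SVP and 18.5 kcal/mol at ωB97M-V/def2-TZVP. Over the whole step the calculation finds a reaction energy of -40.5 kcal/mol in electronic energy between the separate, relaxed molecules of the two sides at ωB97M-V/def2-TZVP//B3LYP-D3(BJ)/def2-SVP in the gas phase. The value to carry forward is a barrier in electronic energy above the separated molecules at ωB97M-V/def2-TZVP//B3LYP-D3(BJ)/def2-SVP in the gas phase that comes to 18.5 kcal/mol. Regarding that height, the blind forecast of 22.5 kcal/mol for the barrier in electronic energy above the separated molecules at ωB97M-V/def2-TZVP//B3LYP-D3(BJ)/def2-SVP in the gas phase was 4.0 kcal/mol too high.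

The remaining question is where the saddle point sits along the change. A definition for these notes: by bond order is meant the Wiberg bond order in the IAO basis, by charge the IAO charge, at B3LYP-D3(BJ)/def2-SVP. Bond by bond, C8-C1 stands at 33% of its change in bond order at the transition state, and C9-C2 stands at 41% of its change in bond order. Across the pair, on average the two forming bonds stand at 37% of their change in bond order. On the position of the saddle point, the blind forecast that the transition state would be early holds: this is an early transition state.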